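I read the groups on the labelled ring first: `CC(=O)O[C:6]1=[CH:3][CH2:1][O:9][C:5](=O)[CH2:7]1`. C6 carries an oxygen, and that oxygen carries an acetyl group. C6 is double-bonded to C3, and C3 holds one hydrogen. C1 is a methylene group between C3 and the ring oxygen O9. C5 is a carbonyl carbon bonded to O9 and to C7. C7 is a methylene group that links C5 to C6. The ring has six atoms.

Now the right-hand side. The ring gives `CC(=O)O[C:6]([CH:3]=[CH2:1])=[CH2:7]` and `O=[C:5]=[O:9]`. The acetyl-bearing oxygen stays on C6. C1 and C7 are now the two methylene ends of the diene. C5 and O9 leave with the carbonyl oxygen as carbon dioxide.

The step drawn here, read from left to right, is a retro-hetero-Diels-Alder loss of carbon dioxide from a 3,6-dihydro-2-pyranone to a diene.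

I count what must change. C7-C5 breaks. C1-O9 breaks. C7-C6 rises to a double bond. C3-C1 rises to a double bond. O9-C5 rises to a double bond. C6-C3 drops to a single bond. Two bonds break and none forms.

What would one expect from these structures alone? The forecaster reasoned that two ring sigma bonds would have to be paid for. It reasoned that carbon dioxide and the conjugated diene would be the only return. The forecaster judged that such a cleavage would be demanding.

Which bond should go ahead? The forecaster thought that C1-O9 would be the weaker and more polar bond. It reasoned that stretching this bond would leave an allylic cation over C1, C3 and C6 with help from the oxygen on C6. The forecaster expected the carboxylate end to hold the negative charge with ease. It reasoned that C7-C5 would gain little from its substituents. So C1-O9 should lengthen ahead of C7-C5.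

Where should the saddle lie? The forecaster reasoned that the step would be close to thermoneutral. It concluded that the transition state should sit roughly midway along the path.

What shape should the path have? The forecaster expected a single concerted but asynchronous passage with no intermediate.

Now the calculation. The level is B3LYP-D3(BJ)/def2-SVP in the gas phase and the energies are given in electronic energy, unless something else is named; a barrier is counted from the minimum at the reactant end of the path. Bond orders are Wiberg bond orders in the IAO basis and charges are IAO charges.

I watch the two ring bonds that must break, C7-C5 and C1-O9. Those two carry the story. 3% into the stretch of the path in which the bonds change, the electronic energy at B3LYP-D3(BJ)/def2-SVP in the gas phase stands at 11.9 kcal/mol above the minimum at the reactant end of the path; C7-C5 is 1.53 Å long (bond order 0.93), C1-O9 is 1.59 Å long (0.85).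

Next I go to the top of the climb. Where on the path does it stand? The transition state comes at 51% of the stretch of the path in which the bonds change. The blind forecast that the transition state would be central holds: judged by how far the bond changes have come, the transition state is central.

How high is that top? The calculation gives a 38.0 kcal/mol barrier in electronic energy above the minimum at the reactant end of the path at B3LYP-D3(BJ)/def2-SVP in the gas phase. Beside it stands a 43.1 kcal/mol barrier in electronic energy above the minimum at the reactant end of the path at ωB97M-V/def2-TZVP//B3LYP-D3(BJ)/def2-SVP in the gas phase. For the height, the blind forecast of 47.0 kcal/mol for the barrier in electronic energy above the minimum at the reactant end of the path at B3LYP-D3(BJ)/def2-SVP in the gas phase was 9.0 kcal/mol too high.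

Do the two breaking bonds change together or one after the other? I take each in turn. C1-O9 is half changed at 38% of the stretch of the path in which the bonds change. C7-C5 is half changed at 62% of that stretch. At the transition state, C7-C5 is less advanced than C1-O9. As for the sequence, the blind forecast that C1-O9 would change before C7-C5 along the path holds: along the path C1-O9 changes before C7-C5.

What shape has the path as a whole? The forecast that the path would run in one stage holds: the path has a single stage.

I pass the saddle and look at the same two bonds again. 76% into the stretch of the path in which the bonds change, the electronic energy at B3LYP-D3(BJ)/def2-SVP in the gas phase stands at 29.3 kcal/mol above the minimum at the reactant end of the path; C7-C5 is 2.06 Å long (bond order 0.27), C1-O9 is 2.41 Å long (0.06).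

The point at 76% of that stretch is not the path's end: its energy stands 30.0 kcal/mol above the minimum at the product end of the path. The whole step has a reaction energy of -0.7 kcal/mol in electronic energy between the minima at the two ends of the path at B3LYP-D3(BJ)/def2-SVP in the gas phase.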